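A forecaster could see the structures, the bonds that change, the level and the medium, but could see no number of the calculation. The step is drawn as `C[C:7](=O)/[CH:4]=[CH:8]\[OH:5]>>C[C:7](=O)[OH:5].[CH:8]#[CH:4]`. In the reactant, C7 carries a methyl group and a carbonyl oxygen and is bonded to C4. C4 is double-bonded to C8, and C8 bears the hydroxyl oxygen O5. Two bonds break, C7-C4 and C8-O5, and one new bond, C7-O5, forms. The two carbons C8 and C4 leave as `[CH:8]#[CH:4]`, and the remainder is `C[C:7](=O)[OH:5]`. At the transition state the reacting atoms C7, C4, C8 and O5 form a ring of four atoms.

The forecaster pictured O5 swinging toward C7 as the acetyl group passed from C4 to O5. The forecaster reasoned that the forming and breaking bonds could not all be well aligned at once. It reasoned that the barrier would pay for this poor alignment. The hydroxyl oxygen was thought to be only a fair nucleophile toward the conjugated carbonyl. The forecaster thought the groups would help only a little. The forecaster expected C7-O5 to be long but clearly engaged because the oxygen would meet a carbonyl carbon only partly pyramidalised. It expected C8-O5 to be stretched but not yet far gone because loss of that bond should lag both the approach of the oxygen and the scission of C7-C4. The forecaster concluded that the transition state would be central with one bond partly formed and two partly broken.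

How high does the path climb, and what does its summit look like? Barriers are counted from the minimum at the reactant end of the path; unless something else is named they are given in electronic energy, in the gas phase, at ωB97M-V/def2-TZVP//B3LYP-D3(BJ)/def2-SVP. The saddle point has a single imaginary frequency of 720i cm-1. For this saddle point the calculation gives a barrier of 93.5 kcal/mol in electronic energy above the minimum at the reactant end of the path at ωB97M-V/def2-TZVP//B3LYP-D3(BJ)/def2-SVP in the gas phase. The blind forecast of 52.0 kcal/mol for the barrier in electronic energy above the minimum at the reactant end of the path at ωB97M-V/def2-TZVP//B3LYP-D3(BJ)/def2-SVP in the gas phase was 41.5 kcal/mol too low. For the step as a whole there is a reaction energy in electronic energy between the minima at the two ends of the path at ωB97M-V/def2-TZVP//B3LYP-D3(BJ)/def2-SVP in the gas phase that comes to 33.2 kcal/mol.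

Now the ring itself, starting with the bond that forms. The computed path has C7-O5 at 1.35 Å at the product end of the path, and the saddle point has C7-O5 at 1.59 Å at the transition state. The forecast of 1.90 Å for C7-O5 was 0.31 Å too long. The bond joining the carbonyl carbon to its neighbour runs from C7-C4 at 1.45 Å at the reactant end of the path to C7-C4 at 2.05 Å at the transition state. The carbon-oxygen bond that breaks runs from C8-O5 at 1.31 Å at the reactant end of the path to C8-O5 at 1.84 Å at the transition state. The forecast of 1.80 Å for C8-O5 was 0.04 Å too short, which counts as a hit.

The motion across the saddle point is shared among these three bonds: C8-O5 makes up 48% of the stretching of the three forming and breaking bonds in the imaginary mode, C7-C4 makes up 32% of the stretching of the three forming and breaking bonds in the imaginary mode, and C7-O5 makes up 20% of the stretching of the three forming and breaking bonds in the imaginary mode. Next come the electrons. Charges are IAO charges and bond orders are Wiberg bond orders in the IAO basis, at B3LYP-D3(BJ)/def2-SVP. The carbonyl carbon moves from 0.36 e on C7 at the reactant end of the path to 0.51 e on C7 at the transition state. Its neighbour moves from -0.33 e on C4 at the reactant end of the path to -0.31 e on C4 at the transition state. The carbon bearing the hydroxyl group moves from 0.17 e on C8 at the reactant end of the path to -0.03 e on C8 at the transition state. The hydroxyl oxygen moves from -0.42 e on O5 at the reactant end of the path to -0.48 e on O5 at the transition state.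

The ring at the saddle point contains a bond order of 0.66 for C7-O5, a bond order of 0.36 for C7-C4 and a bond order of 0.43 for C8-O5. The link between the two carbons that leave carries a bond order of 2.30 for C8-C4. Of the two breaking bonds, the bond order of C7-C4 at the transition state, 0.36, is smaller than that of C8-O5, 0.43. How far has each bond come? C7-O5 has made 59% of its change in bond order at the transition state, C7-C4 has made 69% of its change in bond order, and C8-O5 has made 66% of its change in bond order. By this measure, the forecast that loss of C8-O5 would lag the approach of the oxygen does not hold. On average the three forming and breaking bonds stand at 65% of their change in bond order. The blind forecast that the transition state would be central does not hold: this is a late transition state.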